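The forecaster's first thought went to the methyl carbon in this drawing: `n1n(cc(c1)Nc1nc2c(OC)cc(-c3cc[c:9]([O-:7])cc3)cc2cn1)C.[CH3:3][Br:6]>>c1nn(C)cc1Nc1nc2c(cc(cc2cn1)-c1cc[c:9]([O:7][CH3:3])cc1)OC.[Br-:6]`. The drawing shows a displacement of halide from an alkyl halide by an aryloxide. On the left stand the substrate, with a negative charge on O7, and the bromomethane, with C3 bonded to Br6. O7 sits on C9, a carbon of a six-membered ring, and that ring is joined by a single bond to a fused system of two rings. On the right O7-C3 is a new bond, C3-Br6 is lost, and bromide stands alone as an anion.

It reasoned that O7 would attack C3 from the back and that Br6 would leave in one concerted step. The forecaster reasoned that nothing should hinder the attack because C3 bore no substituents. It argued that bromide should be a good leaving group. The bare anion should also be a much stronger nucleophile, and the step should be clearly exothermic. The forecaster reasoned that the charge on O7 would spread through C9 into the rings. It concluded that this should weaken the oxygen as a donor and put the barrier noticeably above that of a small alkoxide. The forecaster expected a somewhat early transition state for an exothermic step. It thought the weakened oxygen would pull that transition state toward a more balanced position. It expected C3-Br6 to be stretched, and it expected O7-C3 to stay long beside the bond of the finished ether.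

Now for the computed structures. Both energies and geometries were produced by the neural network potential OrbMol v2. For the energies, gas-phase electronic energy is meant, measured from the two partners' complex, save where noted. How high is the step? The computation returns an 11.0 kcal/mol barrier. The blind guess of 11.0 kcal/mol for the barrier was right to the printed digit. The path started from one starting conformer.

Next comes the saddle point itself. The computed structure shows an angle O7-C3-Br6 of 177° at the saddle. Bond orders (Wiberg) and charges come from GFN2-xTB. How far have the bonds changed? The saddle point shows an O7-C3 bond order of 0.34 in the transition structure beside a C3-Br6 bond order of 0.57. On the ring side of the oxygen there is a C9-O7 bond order of 1.35. On charge, the substrate has given up charge at the transition state, and the bromomethane has taken up charge at the saddle point.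

That leaves the lengths of the two bonds that are made and broken. The new bond comes out with O7-C3 at 2.03 Å at the saddle point, and the ether has O7-C3 of length 1.43 Å at the product end of the path. The blind forecast of 2.03 Å for O7-C3 in the transition structure was right to the printed digit. The bond to bromine, in turn, shows C3-Br6 measuring 1.97 Å at the path's reactant end and a C3-Br6 distance of 2.34 Å at the saddle. The forecast of 2.25 Å for C3-Br6 ended up 0.09 Å too short. The potential was trained to match ωB97M-V in def2-TZVPD.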